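I begin where the forecaster began, with the structures. Here they are: `CC(C)(C)O[C@@:9](Oc1ccccc1)([N@@H+:8]1CCCC2(CCN(S(=O)(=O)c3cccc4cnccc34)CC2)C1)[O-:2].[O:6]=[c:10]1[nH:3]cccc1>>CC(C)(O[C@:9]([N:8]1CC2(CCN(CC2)S(=O)(c2c3ccncc3ccc2)=O)CCC1)(Oc1ccccc1)[OH:2])C.c1c[c:10]([n:3]cc1)[OH:6]`. The forecaster reasoned that charge separation on atoms bonded to the same carbon should be very costly in the gas phase. The change drawn is a proton relay through 2-pyridone which converts a zwitterionic tetrahedral adduct into the neutral form.

I read the drawing now, atom by atom. C9 carries O2, N8, a tert-butoxy group and a phenoxy group. O2 bears the negative charge. N8 bears the positive charge and also H8. N8 sits in a six-membered ring. That ring shares one carbon with a second six-membered ring, whose nitrogen bears a sulfonyl group. No bond there changes as drawn. In the pyridone, N3 bears H3 and C10 carries O6. Two bonds form, O2-H3 and H8-O6. Two bonds break, N8-H8 and N3-H3. I commit to that reading.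

I stay with the forecaster for the barrier. It reasoned that charge neutralisation should drive both transfers strongly. It judged that the cyclic arrangement should need little reorganisation. The forecaster concluded that both points should keep the barrier down.

Next come the two lengths it guessed. The forecaster thought O2 to be the stronger driving partner. H3 should move first. H3 should be largely delivered to O2 at the saddle point. The forecaster expected O6 to become more basic as H3 left. H8 should lie nearer N8 in that picture. H8 should be strongly engaged with O6 as well.

Now I leave the forecast and turn to the calculation. Both energies and geometries come from the neural network potential OrbMol v2. Gas-phase electronic energy is meant, counted from the path's first minimum; at the reactant end the molecules form a single complex.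

I take the overall energy of the step first. This step has a reaction energy that comes to 0.5 kcal/mol from start to end of the path, with the products together as one complex. At this level, from complex to complex, the step falls short of the strong drive that the forecaster expected. Now the climb. I write down a barrier that comes to 7.4 kcal/mol. The blind forecast of 2.5 kcal/mol for the barrier lies 4.9 kcal/mol under the calculated value. One arrangement and conformer of the partners was followed, and a lower one may exist.

On to the geometry, one hydrogen at a time. Bond orders are Wiberg values, computed with GFN2-xTB.

For H3 I note O2-H3 measuring 0.99 Å in the path's last minimum and an O2-H3 distance of 1.06 Å at the saddle point. The guess of 1.12 Å for O2-H3 is 0.06 Å longer than the calculated value. Its old partner N3 gives N3-H3 of length 1.04 Å at the reactant end and an N3-H3 distance of 1.52 Å in the transition structure. For the same hydrogen I write down O2-H3 with a bond order of 0.65 and N3-H3 with a bond order of 0.20.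

Now H8. On the nitrogen side I note N8-H8 measuring 1.04 Å at the path's start and an N8-H8 distance of 1.18 Å at the saddle point. N8-H8 in the transition structure, 1.18 Å, is shorter than N3-H3, 1.52 Å. For this hydrogen I write down N8-H8 with a bond order of 0.58 at the transition state and H8-O6 with a bond order of 0.30. The heavy atoms next to the moving hydrogens show C9-O2 with a bond order of 1.08 and O6-C10 with a bond order of 1.32.

One distance remains. On O6 I note an H8-O6 distance of 0.99 Å at the product end and an H8-O6 distance of 1.36 Å at the saddle. The guess of 1.45 Å for H8-O6 is 0.09 Å longer than the calculated value. The potential approximates ωB97M-V/def2-TZVPD. The energy of the saddle point was lowered by three tenths of a kcal/mol, a correction fitted to DFT on steps of this kind. Electronic energies hold no zero-point energy, while a hydrogen moves in this step.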